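Student: What happens at the sulfur atoms in this step, and what does it cost?

Tutor: Where between the two ends of the path does the saddle point lie, and how high is it? Let us start from the drawing: `C1CC1[S-:5].Cc1ccc([S:3][S:9]C)cc1>>C[S:9][S:5]C1CC1.Cc1ccc([S-:3])cc1`. As drawn, from left to right, this step is a thiol-disulfide exchange, in which a thiolate attacks one sulfur of a disulfide and the other sulfur leaves as a thiolate. This calculation treats one thiolate anion and one disulfide in a continuum model of the solvent, with no explicit solvent molecule and with no thiol or added base.

Now read the structures. Partner A is `[S-:5]C1CC1`, which bears S5, and partner B is `C[S:9][S:3]c1ccc(C)cc1`, which bears S3 and S9. Partner A has a ring of three carbon atoms. S5 stands on that ring and carries the formal negative charge. In partner B, S9 bears a methyl group, and S3 bears a benzene ring with a methyl group para to the sulfur. Two bonds change: S5-S9 forms and S9-S3 breaks. In the products, S9 keeps its methyl group and the negative charge stands on S3. That leaves several open questions. How long are the two sulfur contacts at the saddle point? How far has each bond changed there? Which way does charge move?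

Take the lengths at the ends of the path as the reference: the optimised structures have S9-S3 at 2.09 Å at the reactant end of the path and S5-S9 at 2.10 Å at the product end of the path. Between them, the saddle point has S5-S9 at 2.64 Å and S9-S3 at 2.37 Å at the transition state. What motion carries the system across it? The calculation finds a single imaginary frequency of 140i cm-1, and of the stretching of the two forming and breaking bonds in the imaginary mode, S5-S9 makes up 60%.

To follow the bonds themselves, a measure of bonding is needed: by bond order is meant the Wiberg bond order in the IAO basis, by charge the IAO charge, at B3LYP-D3(BJ)/ma-def2-SVP (with p functions on hydrogen). On that measure, S5-S9 has made 37% of its change in bond order at the transition state, and S9-S3 has made 39% of its change in bond order. The two changes run with a synchronicity of 0.97 at the transition state. Where does this place the saddle point on the path? This is an early transition state.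

Now the charge. The frontier orbitals come next: the gap from the HOMO of partner B to the LUMO of partner A at B3LYP-D3(BJ)/ma-def2-SVP (with p functions on hydrogen), 6.7 eV, is larger than the gap from the HOMO of partner A to the LUMO of partner B at B3LYP-D3(BJ)/ma-def2-SVP (with p functions on hydrogen), 3.8 eV. In the optimised saddle point, partner A has given up 0.41 e of charge at the transition state, and partner B has taken up 0.41 e of charge at the transition state. Atom by atom, S5 starts with -0.85 e on S5 at the reactant end of the path and reaches -0.51 e on S5 at the transition state. S3 starts with 0.03 e on S3 at the reactant end of the path and reaches -0.24 e on S3 at the transition state. The central sulfur, S9, has 0.03 e on S9 at the reactant end of the path and 0.00 e on S9 at the transition state.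

Only now comes the question of cost, and for that we need a convention: here the level is ωB97M-V/def2-TZVP//B3LYP-D3(BJ)/ma-def2-SVP (with p functions on hydrogen) in a conductor-like polarizable continuum model of water, energies are told in electronic energy and a barrier is measured from the complex of the two partners, save where something else is named; the geometries were optimised in that medium too. The climb to the saddle point comes out as a 9.2 kcal/mol barrier in electronic energy above the complex of the two partners at ωB97M-V/def2-TZVP//B3LYP-D3(BJ)/ma-def2-SVP (with p functions on hydrogen) in a conductor-like polarizable continuum model of water. And where does the step end? The path closes with a -9.4 kcal/mol reaction energy in electronic energy between the minima at the two ends of the path at ωB97M-V/def2-TZVP//B3LYP-D3(BJ)/ma-def2-SVP (with p functions on hydrogen) in a conductor-like polarizable continuum model of water.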